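Notes to self on the ring contraction `[H]/N=[C:9]1\[CH:4]=C[C:6](O)=[C:5]1N>>N=[C:9]=[C:5](N)[C:6]1(O)C=[CH:4]1`. On seeing the structures, the forecaster thought of a carbon walking across a ring. That much can be read off the drawing. The reactant `[H]/N=[C:9]1\[CH:4]=C[C:6](O)=[C:5]1N` is a five-membered carbon ring. C9 carries the exocyclic imine nitrogen, C5 carries the amino group, C6 carries the hydroxyl group, and C4 is the methine carbon next to C9. In the product `N=[C:9]=[C:5](N)[C:6]1(O)C=[CH:4]1` the ring has three members. C4 has left C9 and is now attached to C6, and C9 sits outside the ring, between the nitrogen and C5. The list of changes is short. C6-C4 forms. C9-C4 breaks. C5-C9 rises to a double bond. C6-C5 drops to a single bond. The reacting atoms C4, C9, C5 and C6 make up a ring of four atoms at the saddle point.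

Now the forecast, made from the structures alone. The forecaster judged the product to be costly on every count. It reasoned that the small unsaturated ring would be expensive to build, and that the conjugation running around the original ring and into the imine would be given up. It thought the cumulated nitrogen-carbon-carbon unit would be a reactive end to arrive at. The forecaster argued that the amino group on C5 could steady the developing cumulene. It also argued that the hydroxyl group on C6 could steady positive character as C4 came in. The forecaster judged that this help would not offset the costs, so it expected a step that runs strongly upward in energy. A large barrier was expected along with that.

From the energy picture the forecaster inferred the geometry. It reasoned that a product lying high above the reactant should give a saddle point that looks like the product. The new bond should then already be fairly short, and the breaking bond should be stretched somewhat beyond it. It therefore expected a late transition state.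

Next, what the calculation has for each item, geometry first. For reference, the breaking bond starts from a C9-C4 distance of 1.51 Å at the reactant end of the path, and the forming bond ends at a C6-C4 distance of 1.48 Å at the product end of the path. The optimised saddle point has a C6-C4 distance of 1.91 Å at the transition state. On that forming bond, the forecast of 1.95 Å for C6-C4 was 0.04 Å too long, which counts as a hit. The other changing distance in the same structure is a C9-C4 distance of 2.61 Å. The forecast of 2.05 Å for C9-C4 was 0.56 Å too short.

How far along are the bonds electronically? A convention to fix: by bond order is meant the Wiberg bond order in the IAO basis, by charge the IAO charge, at B3LYP-D3(BJ)/def2-SVP. The saddle point shows C6-C4 with a bond order of 0.50 at the transition state and C9-C4 with a bond order of 0.14. The two bonds that only change order come out as C5-C9 with a bond order of 1.60 and C6-C5 with a bond order of 1.06. In terms of progress, C6-C4 has made 52% of its change in bond order, and C9-C4 has made 87% of its change in bond order. For the pair as a whole, on average the two forming and breaking bonds stand at 69% of their change in bond order. Concerning where the saddle point lies on the path, the blind forecast that the transition state would be late holds: the saddle point is late. On the sequence, along the path C6-C4 lags behind C9-C4, and the path runs in one stage.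

A quick look at the charges on the migrating carbon and its two partners. C4 goes from -0.18 e on C4 at the reactant end of the path to -0.28 e on C4 at the transition state. C6 goes from 0.22 e on C6 at the reactant end of the path to 0.29 e on C6 at the transition state. C9 goes from 0.15 e on C9 at the reactant end of the path to 0.18 e on C9 at the transition state.

Energies come at the end. Convention for these notes: unless something else is named, an energy here is an electronic energy at ωB97M-V/def2-TZVP on geometries from B3LYP-D3(BJ)/def2-SVP in the gas phase, and a barrier is counted from the minimum at the reactant end of the path. Between the two minima the calculation finds a reaction energy in electronic energy between the minima at the two ends of the path at ωB97M-V/def2-TZVP//B3LYP-D3(BJ)/def2-SVP in the gas phase that comes to 64.7 kcal/mol. For the climb I checked the other two functionals too. One of them has an 87.8 kcal/mol barrier in electronic energy above the minimum at the reactant end of the path at B3LYP-D3(BJ)/def2-SVP in the gas phase. The second has an 88.8 kcal/mol barrier in electronic energy above the minimum at the reactant end of the path at M06-2X/def2-TZVP//B3LYP-D3(BJ)/def2-SVP in the gas phase. The reference value for these notes is an 89.1 kcal/mol barrier in electronic energy above the minimum at the reactant end of the path at ωB97M-V/def2-TZVP//B3LYP-D3(BJ)/def2-SVP in the gas phase. As to the height of the climb, the blind forecast of 54.0 kcal/mol for the barrier in electronic energy above the minimum at the reactant end of the path at ωB97M-V/def2-TZVP//B3LYP-D3(BJ)/def2-SVP in the gas phase was 35.1 kcal/mol too low.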